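The step `Fc1c(F)c(F)c([C@H:7]([O:5][CH:6]=[CH2:4])[CH:8]=[CH2:2])c(F)c1F>>Fc1c(F)c(F)c(/[CH:7]=[CH:8]/[CH2:2][CH2:4][CH:6]=[O:5])c(F)c1F` has to make one new bond and break one old one: C4-C2 forms and O5-C7 breaks. Around these two, the drawn structures call for a shift of the double bonds: C4-C6 drops to a single bond, C8-C2 drops to a single bond, C6-O5 rises to a double bond and C7-C8 rises to a double bond. Read round the reacting atoms, the chain runs C2, C8, C7, O5, C6, C4, and the new bond joins C4 back to C2. In `c1cc([C@@H:7]([O:5][CH:6]=[CH2:4])[CH:8]=[CH2:2])ccn1>>c1cc(/[CH:7]=[CH:8]/[CH2:2][CH2:4][CH:6]=[O:5])ccn1` the pentafluorophenyl group on C7 is replaced by a 4-pyridyl group, and nothing else differs. One ring carries five fluorine atoms; the other has a nitrogen atom opposite the point of attachment.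

The varied group sits directly on a reacting atom: C7 is one end of the breaking bond O5-C7. The forming bond C4-C2 stands away from the group: C2 is joined to C8, and C8 to C7. What does the exchange at C7 do to the barrier? How far has each of the two bonds come at the transition state of each member?

The setting, unless another is named: electronic energy, ωB97M-V/def2-TZVP//B3LYP-D3(BJ)/def2-SVP, the gas phase, with a barrier measured from the reactant at its lowest located minimum. For the exchange at C7, going from the 4-pyridyl member to the pentafluorophenyl member lowers the barrier in electronic energy above the reactant at its lowest located minimum at ωB97M-V/def2-TZVP//B3LYP-D3(BJ)/def2-SVP in the gas phase by 1.3 kcal/mol, from 35.8 kcal/mol to 34.5 kcal/mol.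

The transition states come next. By bond order is meant the Wiberg bond order in the IAO basis, by charge the IAO charge, at B3LYP-D3(BJ)/def2-SVP. In the pentafluorophenyl member the six reacting atoms stand as a boat at the saddle point, and in the 4-pyridyl member the ring of six is a boat too. O5-C7 carries the varied group on its carbon, and it is the bond to ask about at once. Has it gone further than the forming bond with five fluorine atoms on the ring? At the transition state of the pentafluorophenyl member, O5-C7 is further along than C4-C2. And with the 4-pyridyl group on C7? At the transition state of the 4-pyridyl member, C4-C2 is less advanced than O5-C7. What of the lengths of these bonds and the charges on the reacting atoms? The two members are about the same in the C4-C2 distance, the O5-C7 distance, the charge on C4, the charge on O5, the charge on C7 and the charge on C2, all at the transition state. Where on the path does each saddle point lie? The transition state is central in both members.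

Each product has an aldehyde group at C6 and a double bond C7-C8 bearing the varied group. Where does the step end in energy? The reaction energy in electronic energy between the reactant and the product, each at its lowest located minimum at ωB97M-V/def2-TZVP//B3LYP-D3(BJ)/def2-SVP in the gas phase for the 4-pyridyl member, -19.8 kcal/mol, and that for the pentafluorophenyl member, -20.5 kcal/mol, are about the same.

One further pair of barriers remains. The calculation also gives a barrier of 28.1 kcal/mol in electronic energy above the reactant at its lowest located minimum at B3LYP-D3(BJ)/def2-SVP in the gas phase for the 4-pyridyl member. Beside it stands a barrier of 27.1 kcal/mol in electronic energy above the reactant at its lowest located minimum at B3LYP-D3(BJ)/def2-SVP in the gas phase for the pentafluorophenyl member.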